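Which groups sit on the reacting atoms of `C/[C:6](O)=[C:4](/[OH:7])[CH2:2]C>>[H]/[O+:7]=[C-:4]\[C:6](C)(O)[CH2:2]C`? On the left side, C4 carries the hydroxyl oxygen O7 and the methylene carbon C2 of an ethyl group, and C6 carries a methyl group and a hydroxyl group.

A class here gathers steps in which the same bonds change; in this step a carbon-carbon bond forms, a carbon-carbon bond breaks, a carbon-oxygen single bond becomes a double bond and a carbon-carbon double bond becomes a single bond; its fellow members are steps that start from one molecule, from a public data set, recomputed here. In the steps of one class the same bonds change and the same ones share an atom; the members have at most 10 non-hydrogen atoms.

What is the starting molecule? It is an open-chain enediol: C4 and C6 are joined by a carbon-carbon double bond, and each of these two carbons bears one hydroxyl group. It is neutral as drawn, with no formal charge on any atom.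

Which bonds change between the labelled atoms? The ethyl group moves from one alkene carbon to the other: C2-C4 breaks and C2-C6 forms. C4-C6 drops to a single bond, and C4-O7 rises to a double bond. At the saddle point, C2, C4 and C6 form a ring, and O7 lies outside it.

What is new in the product? C6 now bears the ethyl group beside its methyl and hydroxyl groups, and its fourth bond goes to C4. C4 has just two neighbours, C6 and O7, and a formal negative charge. O7, doubly bonded to C4, has a formal positive charge.

The two barriers are taken from the minimum at the reactant end of the path; one level serves throughout, B3LYP-D3(BJ)/def2-SVP in the gas phase, for geometries and harmonic frequencies too; in this class one molecule passes through the saddle point. The zero-point energy is the vibrational energy left at absolute zero; the saddle point's share less the starting point's is added to the electronic barrier. This step's barrier goes from 79.5 kcal/mol in electronic energy to 77.0 kcal/mol with zero-point energy: by -2.5 kcal/mol. In the 65 steps counted for this class the median correction is -1.9 kcal/mol, four in five from -2.5 kcal/mol to -1.4 kcal/mol; this step's correction lies at the lower end of that range. A margin of 0.6 kcal/mol around the electronic barrier less 1.9 kcal/mol took in at least four in five of these steps: keep it for a further step. 79.5 kcal/mol less 1.9 kcal/mol leaves 77.6 kcal/mol; computed: 77.0 kcal/mol; the gap, 0.6 kcal/mol, lies inside the margin.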